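`C[C:9]1(C)[S:5][CH:1]=[CH:4][CH:6]=[C:3]1Cl>>C[C:9](C)=[C:3](Cl)/[CH:6]=[CH:4]\[CH:1]=[S:5]`

`C[C:9]1(C)[CH:3]=[CH:6][CH:4]=[CH:1][S:5]1>>C[C:9](C)=[CH:3]/[CH:6]=[CH:4]\[CH:1]=[S:5]`

The two reactions drawn here belong to one class: read from left to right, each is a six-electron ring opening of a 2H-thiopyran, in which the bond from sulfur to the saturated ring carbon breaks, to an open-chain thiocarbonyl compound with a cis middle double bond.

The chloro member bears a chlorine atom on C3, and the hydrogen member bears a hydrogen atom at that position; the rest of the two structures is identical. Each reactant is a six-membered ring of five carbon atoms and one sulfur atom. In this ring, S5 is bonded to C1 and C9, C9 carries two methyl groups, and double bonds join C1 to C4 and C3 to C6. In both reactions the S5-C9 bond breaks, and no bond forms between atoms that were unbonded. S5-C1, C9-C3 and C6-C4 each rise to a double bond, while C3-C6 and C4-C1 each drop to a single bond. C3 is bonded directly to C9, so the varied group sits next to the bond that breaks, on an atom of the new C9-C3 double bond. Each product is an open chain: a thiocarbonyl end, C1-S5, then the cis double bond C6-C4, then C3 double-bonded to C9, which keeps its two methyl groups.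

The geometries come from B3LYP-D3(BJ)/def2-SVP for both levels; two barriers that lie 1.0 kcal/mol or less apart count as too close to call; the two barriers have one kind of zero: the reactant at its lowest located minimum; every barrier below is an electronic energy in the gas phase.

The barriers at M06-2X/def2-TZVP are 31.2 kcal/mol for the chloro member and 29.6 kcal/mol for the hydrogen member; the hydrogen member's is the lower by 1.6 kcal/mol.

At ωB97M-V/def2-TZVP, the chloro member has a barrier of 32.4 kcal/mol and the hydrogen member one of 30.9 kcal/mol; the gap is 1.5 kcal/mol, and the lower barrier is the hydrogen member's.

The change from M06-2X/def2-TZVP to ωB97M-V/def2-TZVP moves the chloro member's barrier by +1.2 kcal/mol and the hydrogen member's by +1.3 kcal/mol; the hydrogen member's barrier less the chloro member's makes a gap of -1.6 kcal/mol before the change and of -1.5 kcal/mol after, a move of 0.1 kcal/mol.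

Over 263 counted pairs, made of 242 reactions of this class, 1.2 kcal/mol is the median size of a barrier's move and 0.2 kcal/mol that of a gap's; eight of ten gaps move by 0.4 kcal/mol or less; where the gap is called at M06-2X/def2-TZVP, in 154 pairs, the order holds at ωB97M-V/def2-TZVP in 148, turns in none and is too close to call in 6; this pair is among those counted.

As for a further pair of this class, the gap at M06-2X/def2-TZVP stands for the gap at ωB97M-V/def2-TZVP, give or take 0.4 kcal/mol in eight cases of ten; a barrier by itself moves by 1.2 kcal/mol in the median, at least twice as far as a gap (0.2 kcal/mol); what is counted is how the change of level carries through a pair, not the error of either level.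

Here the gap moves by 0.1 kcal/mol and so lies within the 0.4 kcal/mol that eight of ten keep; and the order stands: the lower barrier is the hydrogen member's at M06-2X/def2-TZVP and at ωB97M-V/def2-TZVP.

How often such an estimate holds was counted on some computed cases of the class; for further cases it may hold less often.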